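`C[c:5]1[nH][c:8](O)[cH:3][cH:2]1`

A methyl group sits on C5 and a hydroxyl group on C8, the two ring carbons bonded to the ring nitrogen, in the reaction as drawn: `C[c:5]1[nH][c:8](O)[cH:3][cH:2]1>>C[C:5]12N[C:8]1(O)[CH:3]=[CH:2]2`. A carbon-carbon bond forms, an aromatic carbon-carbon bond becomes a double bond, two aromatic carbon-carbon bonds become single bonds and two aromatic carbon-nitrogen bonds become single bonds: this pattern the step shares with the other members of its class, steps that start from one molecule, all from two public data sets, all recomputed at one level. Of a structure only the changing bonds, and which of them have an atom in common, decide on membership; 9 non-hydrogen atoms is the largest member's size. The reactant is a pyrrole, a five-membered ring of one nitrogen and four carbons, and its nitrogen carries a hydrogen. The remaining ring atoms, C3 and C2, bear one hydrogen each and link C8 to C5 on the other side of the ring. In a Kekulé drawing of the reactant, C5-C2 and C8-C3 are the double bonds, with the single bond C3-C2 between them. The step joins the two substituted carbons directly: the C8-C5 bond forms across the ring. C8-C3 drops to a single bond, C5-C2 likewise drops to a single bond, and C3-C2 rises to a double bond. The product is bicyclic. A three-membered ring of C5, C8 and the nitrogen shares the new bond with a four-membered ring of C5, C8, C3 and C2, and the four-membered ring holds the new double bond. C5 now bears the methyl group, the nitrogen, C8 and C2; C8 bears the hydroxyl group, the nitrogen, C5 and C3. B3LYP-D3(BJ)/def2-SVP, gas phase, for energies, geometries and harmonic frequencies alike; in this class one molecule passes through the saddle point, and both barriers count from the minimum at the reactant end of the path. Vibrations keep half a quantum each even at absolute zero: the zero-point energy; its change on the way to the saddle point goes into the barrier. This step's barrier is 98.8 kcal/mol in electronic energy and 96.2 kcal/mol with zero-point energy: a correction of -2.6 kcal/mol. Over 58 counted steps of the class: a median correction of -2.4 kcal/mol, -2.9 kcal/mol to -1.6 kcal/mol for four in five; this step's correction lies inside that range. For a further step of the class: its electronic barrier less 2.4 kcal/mol, margin 0.8 kcal/mol: enough in at least four of five counted steps. Tried on this step: 98.8 kcal/mol with 2.4 kcal/mol taken off comes to 96.4 kcal/mol; the calculation gives 96.2 kcal/mol: 0.2 kcal/mol off, inside the margin.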